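What sits on the reacting atoms? In `CC(=O)[N-:1]/[N+:4](C)=[N:6]/C.COC[CH:8]=[CH2:9]>>COC[C@H:8]1[N:6](C)[N:4](C)[N:1](C(C)=O)[CH2:9]1` the end nitrogen N1 carries an acetyl group and a formal negative charge, the middle nitrogen N4 carries a methyl group and a formal positive charge, and the other end nitrogen N6 carries a methyl group. On the alkene, C8 bears a methoxymethyl group and C9 is a methylene end.

As drawn, from left to right, this step is a 1,3-dipolar cycloaddition of an azimine to an alkene.

Which bonds have to change? Two bonds form, N6-C8 and N1-C9, and N6-N4 and C8-C9 each drop to a single bond.

What would one forecast from the drawing alone? The forecaster reasoned that this dipole should be quite reactive because its nitrogen lone pairs would make the frontier orbital gap small. The forecaster expected the acetyl group to raise the barrier slightly. The forecaster reasoned that two pi bonds would be traded for two carbon-nitrogen sigma bonds. The forecaster also expected the dipole to lose its delocalization and the acetyl group to lose some conjugation. The forecaster concluded that the step should be exothermic.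

Before any height can be quoted, the terms of the count must be fixed: what follows is electronic energy at ωB97M-V/def2-TZVP on geometries from B3LYP-D3(BJ)/def2-SVP in the gas phase wherever nothing else is named, with each barrier counted from the separated molecules. How high is the climb, then? The calculation finds a barrier of 11.5 kcal/mol in electronic energy above the separated molecules at ωB97M-V/def2-TZVP//B3LYP-D3(BJ)/def2-SVP in the gas phase. On the height of this climb, the blind forecast of 15.0 kcal/mol for the barrier in electronic energy above the separated molecules at ωB97M-V/def2-TZVP//B3LYP-D3(BJ)/def2-SVP in the gas phase came out 3.5 kcal/mol too high.

From where else can the count start? The minimum at the reactant end of the path is the zero of a barrier of 16.6 kcal/mol in electronic energy above the complex of the two partners at ωB97M-V/def2-TZVP//B3LYP-D3(BJ)/def2-SVP in the gas phase. How far apart do the two zeros lie? Counted from the complex of the two partners the barrier in electronic energy at B3LYP-D3(BJ)/def2-SVP in the gas phase is 7.8 kcal/mol higher than counted from the separated molecules. One caution: in a basis of this size each partner borrows the other's basis functions once the two are close, which lowers the complex and the transition state by a few kcal/mol against the separated molecules (basis-set superposition).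

What does the choice of method do to the count? On the geometries optimised at B3LYP-D3(BJ)/def2-SVP, the saddle point's and those of the minima on both sides, the barrier in electronic energy above the separated molecules in the gas phase comes to 3.3 kcal/mol at B3LYP-D3(BJ)/def2-SVP, 10.0 kcal/mol at B3LYP-D3(BJ)/def2-TZVP, 11.8 kcal/mol at M06-2X/def2-TZVP, 6.1 kcal/mol at ωB97X-D/def2-SVP and 11.5 kcal/mol at ωB97M-V/def2-TZVP. How large is each step away from the level of the geometries? Keeping the functional, set against B3LYP-D3(BJ)/def2-SVP, B3LYP-D3(BJ)/def2-TZVP//B3LYP-D3(BJ)/def2-SVP raises the barrier, counted from the separated molecules, by 6.7 kcal/mol, both in electronic energy in the gas phase. Keeping the basis set, set against B3LYP-D3(BJ)/def2-SVP, ωB97X-D/def2-SVP//B3LYP-D3(BJ)/def2-SVP raises the barrier, counted from the separated molecules, by 2.8 kcal/mol, both in electronic energy in the gas phase. With both replaced, set against B3LYP-D3(BJ)/def2-SVP, M06-2X/def2-TZVP//B3LYP-D3(BJ)/def2-SVP raises the barrier, counted from the separated molecules, by 8.5 kcal/mol, both in electronic energy in the gas phase.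

And the surrounding medium? Going from the gas phase to a conductor-like polarizable continuum model of acetonitrile at B3LYP-D3(BJ)/def2-SVP, in electronic energy, raises the barrier, counted from the separated molecules, by 4.5 kcal/mol, and going from the gas phase to the SMD (solvation model based on density) continuum model of acetonitrile at B3LYP-D3(BJ)/def2-SVP, in electronic energy, raises the barrier, counted from the separated molecules, by 3.9 kcal/mol. Next, going from the gas phase to a conductor-like polarizable continuum model of toluene at B3LYP-D3(BJ)/def2-SVP, in electronic energy, raises the barrier, counted from the separated molecules, by 2.5 kcal/mol, while going from the gas phase to the SMD (solvation model based on density) continuum model of toluene at B3LYP-D3(BJ)/def2-SVP, in electronic energy, raises the barrier, counted from the separated molecules, by 1.3 kcal/mol.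

Where does the step lead? The calculation reaches a -49.3 kcal/mol reaction energy in electronic energy between the separate, relaxed molecules of the two sides at ωB97M-V/def2-TZVP//B3LYP-D3(BJ)/def2-SVP in the gas phase. The blind forecast of -30.0 kcal/mol for the reaction energy in electronic energy between the separate, relaxed molecules of the two sides at ωB97M-V/def2-TZVP//B3LYP-D3(BJ)/def2-SVP in the gas phase came out 19.3 kcal/mol too high. The path has a -36.3 kcal/mol reaction energy in electronic energy between the minima at the two ends of the path at ωB97M-V/def2-TZVP//B3LYP-D3(BJ)/def2-SVP in the gas phase. The optimisation gives a -32.8 kcal/mol reaction energy in electronic energy between the minima at the two ends of the path at B3LYP-D3(BJ)/def2-SVP in the gas phase.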